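The forecaster could see the structures, the bonds that change, the level, the medium and what was asked; it could see no number from the calculation. The reaction as drawn: `CC(=O)[N-:5][N+:9](C)=[CH2:7].C/[CH:3]=[CH:1]\C=O>>CC(=O)[N:5]1[N:9](C)[CH2:7][C@@H:3](C)[C@H:1]1C=O`. The step drawn here, read from left to right, is a 1,3-dipolar cycloaddition of an azomethine imine to an alkene. Partner A is `[CH2:7]=[N+:9](C)[N-:5]C(C)=O`, which bears N5, C7 and N9, and partner B is `C/[CH:3]=[CH:1]\C=O`, which bears C1 and C3.

Reading the drawing first. N5 carries the acetyl group and a formal minus charge. N9 carries a methyl group and a formal plus charge, and C7 is a methylene end bound to N9. C3 bears a methyl group and C1 bears the formyl group, and these two groups stand cis on the double bond. C7-C3 and N5-C1 are the two new bonds. C7-N9 drops to a single bond and C3-C1 drops to a single bond. The product as drawn holds a five-membered ring.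

The forecaster mistook C7 for the nucleophilic end of the dipole, which in an azomethine imine is the terminal nitrogen, and pictured C3 as the electrophilic end of the conjugated system. From that premise it reasoned that the bond joining C7 and C3 should be the more advanced one. It expected N5-C1 to stay longer because the alpha carbon C1 would be less electrophilic. The methyl group on C3 was thought to push both distances outward a little. The forecaster guessed a length for each bond on that footing.

For the barrier, the forecaster reasoned that the acetyl group would temper the dipole and that the aldehyde would activate the alkene. It expected the cis methyl group to raise the barrier somewhat, and it judged that dispersion would stabilise the encounter. From these it guessed a single figure. The forecaster expected a strongly exothermic step, so it reasoned that the transition state should be early with both new bonds still long.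

Now the optimised saddle point. The carbon-carbon contact there has C7-C3 measuring 2.08 Å at the transition state. The forecast of 2.20 Å for C7-C3 turned out 0.12 Å too long, which counts as a hit. On the nitrogen side the structure shows N5-C1 measuring 2.46 Å. The forecast of 2.42 Å for N5-C1 turned out 0.04 Å too short, which counts as a hit. For scale, the finished ring has C7-C3 measuring 1.54 Å at the product end of the path and N5-C1 measuring 1.46 Å.

How far have the bonds come? By bond order is meant the Wiberg bond order in the IAO basis, by charge the IAO charge, at B3LYP-D3(BJ)/def2-SVP. The saddle point has C7-C3 with a bond order of 0.43 at the transition state and N5-C1 with a bond order of 0.20. It also has C7-N9 with a bond order of 1.34 and C3-C1 with a bond order of 1.45. As fractions of the whole change, C7-C3 stands at 44% of its change in bond order, and N5-C1 stands at 20% of its change in bond order. On average the two forming bonds stand at 32% of their change in bond order. The blind forecast that the transition state would be early holds: the transition state is early.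

Energies next. Here the level is PBE0-D3(BJ)/def2-TZVP//B3LYP-D3(BJ)/def2-SVP in the gas phase, energies are told in electronic energy with zero-point energy and a barrier is measured from the separated molecules, save where something else is named. The path computed for this step runs through the exo saddle point, though the endo one is lower in energy. Orbitals come up before the climb: partner A has the HOMO of partner A at -6.0 eV at B3LYP-D3(BJ)/def2-SVP and the LUMO of partner A at -1.7 eV at B3LYP-D3(BJ)/def2-SVP. Partner B has the HOMO of partner B at -6.9 eV at B3LYP-D3(BJ)/def2-SVP and the LUMO of partner B at -1.9 eV at B3LYP-D3(BJ)/def2-SVP. Crossing the two partners, the gap from the HOMO of partner A to the LUMO of partner B at B3LYP-D3(BJ)/def2-SVP, 4.2 eV, is smaller than the gap from the HOMO of partner B to the LUMO of partner A at B3LYP-D3(BJ)/def2-SVP, 5.2 eV. On charge, partner A has given up 0.08 e of charge at the transition state, and partner B has taken up 0.08 e of charge at the transition state.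

For the step as a whole, the calculation gives a -41.3 kcal/mol reaction energy at PBE0-D3(BJ)/def2-TZVP//B3LYP-D3(BJ)/def2-SVP in the gas phase, in electronic energy with zero-point energy, between the separate, relaxed molecules of the two sides. Then the cost of reaching the saddle point, split by partner: the electronic distortion energy of partner B at B3LYP-D3(BJ)/def2-SVP in the gas phase, 8.6 kcal/mol, is smaller than that of partner A, 14.7 kcal/mol. The 14.7 kcal/mol of electronic energy to distort partner A, the 8.6 kcal/mol of electronic energy to distort partner B and the electronic interaction energy of -19.1 kcal/mol between them add up to the barrier of 4.2 kcal/mol in electronic energy above the separated molecules at B3LYP-D3(BJ)/def2-SVP in the gas phase. The climb itself comes out as a 7.8 kcal/mol barrier at PBE0-D3(BJ)/def2-TZVP//B3LYP-D3(BJ)/def2-SVP in the gas phase, in electronic energy with zero-point energy, above the separated molecules. The blind forecast of 13.0 kcal/mol for the barrier in electronic energy with zero-point energy above the separated molecules at PBE0-D3(BJ)/def2-TZVP//B3LYP-D3(BJ)/def2-SVP in the gas phase turned out 5.2 kcal/mol too high.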